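`CC/[CH:4]=[S+:8]/[O-:9].FC(F)(F)[C:6]#[CH:3]>>CC[C@@H:4]1[S:8][O:9][CH:3]=[C:6]1C(F)(F)F`

`CC/[CH:4]=[S+:8]/[O-:9].COC(=O)C[C:6]#[CH:3]>>CC[C@H:4]1[S:8][O:9][CH:3]=[C:6]1CC(=O)OC`

Taken from left to right as drawn, each of the two reactions is a 1,3-dipolar cycloaddition of a sulfine (a thiocarbonyl oxide) to an alkyne.

One group separates the two reactions, and it stands on C6: the trifluoromethyl member carries a trifluoromethyl group there, the (methoxycarbonyl)methyl member a (methoxycarbonyl)methyl group. The left-hand side of each reaction holds two separate molecules. One is the sulfine, in which C4 bears an ethyl group and a hydrogen and is doubly bonded to S8, with a formal positive charge on S8 and a formal negative charge on its neighbour O9. The other is a terminal alkyne, with a triple bond between C6 and C3 and a hydrogen on C3. The right-hand side of each reaction holds one molecule, a ring of five atoms: C4, S8, O9, C3 and C6. Two bonds form, C4-C6 and O9-C3. C4-S8 drops to a single bond, C6-C3 is a double bond on the right-hand side, and the formal charges are gone. The changed group sits directly on C6 on both sides, and so on an atom whose bonds change. In the trifluoromethyl member, the carbon bearing the three fluorines is bonded to C6. In the (methoxycarbonyl)methyl member, a methylene carbon stands between C6 and the ester group.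

Reactants and products keep the structures optimised at B3LYP-D3(BJ)/def2-SVP, at whichever level their energy is computed; the reaction energies compared are electronic ones, for the gas phase; both reaction energies are defined alike: the difference between the separate, relaxed molecules of the two sides, with the left-hand side subtracted; lower means more negative or less positive, and a lower member is named only where the two differ by more than 1.0 kcal/mol.

The trifluoromethyl member's reaction energy at B3LYP-D3(BJ)/def2-SVP amounts to -74.2 kcal/mol, the (methoxycarbonyl)methyl member's to -67.7 kcal/mol; the two differ by 6.5 kcal/mol, with the trifluoromethyl member the lower.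

Taken at ωB97M-V/def2-TZVP, the reaction energy is -60.4 kcal/mol in the trifluoromethyl member's case and -53.6 kcal/mol in the (methoxycarbonyl)methyl member's; the difference comes to 6.8 kcal/mol, and the lower value belongs to the trifluoromethyl member.

Subtracting the trifluoromethyl member's reaction energy from the (methoxycarbonyl)methyl member's gives the energy of a formal exchange: the (methoxycarbonyl)methyl member's reaction forwards, the trifluoromethyl member's backwards.

As the level changes, the trifluoromethyl member's reaction energy shifts by +13.8 kcal/mol, the (methoxycarbonyl)methyl member's by +14.1 kcal/mol; the difference reads +6.5 kcal/mol at B3LYP-D3(BJ)/def2-SVP and +6.8 kcal/mol at ωB97M-V/def2-TZVP and so changes by 0.3 kcal/mol.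

The count for this class covers 617 pairs built from 500 reactions: one reaction energy shifts by 11.7 kcal/mol and a pair's difference by 0.6 kcal/mol (median sizes); in eight pairs out of ten the difference changes by 1.9 kcal/mol at most; 470 pairs can be ranked at B3LYP-D3(BJ)/def2-SVP, and at ωB97M-V/def2-TZVP the ranking is unchanged in 400, reversed in none and lost, as too close, in 70; this pair is one of the pairs counted for the class.

Given a further pair from this class, no correction is applied: the difference at B3LYP-D3(BJ)/def2-SVP is taken over at ωB97M-V/def2-TZVP, and eight times out of ten that misses by 1.9 kcal/mol or less; in 400 of the 470 ranked pairs the lower member stays the same; a difference changes by 0.6 kcal/mol in the median, a reaction energy on its own shifts by 11.7 kcal/mol: at least twice as much; whether either level is right in itself, these counts do not say.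

The rule, applied to this pair, misses by 0.3 kcal/mol, within the 1.9 kcal/mol allowed; the ranking is the same both times: the trifluoromethyl member lies lower at B3LYP-D3(BJ)/def2-SVP and at ωB97M-V/def2-TZVP.

How often such an estimate holds was counted on some computed cases of the class; for further cases it may hold less often.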